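Student: In `[H]/[N:5]=[C:1](/C)CC.C[CH2:3][CH2:6][NH2:8]>>[NH:8]=[CH2:6].CC[C:1](C)([NH2:5])[CH2:3]C`, which bonds change, and how high is the barrier of the step?

Tutor: The bonds to be made are C3-C1 and H8-N5, and the bonds to be broken are C6-C3 and N8-H8. The bonds that change in this step: a carbon-carbon bond forms, a hydrogen-nitrogen bond forms, a carbon-carbon bond breaks, a hydrogen-nitrogen bond breaks, a carbon-nitrogen single bond becomes a double bond and a carbon-nitrogen double bond becomes a single bond; the members of its class, steps that start from two molecules, drawn from a public data set and recomputed here, share this pattern. For the class it counts which bonds change and which of them share an atom, nothing else in the molecules; no member has more than 10 non-hydrogen atoms.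

Take the two molecules one at a time. One is the imine `[H]/[N:5]=[C:1](/C)CC`: C1 bears a methyl group and an ethyl group and is double-bonded to N5, which carries one hydrogen. The other is propylamine, `C[CH2:3][CH2:6][NH2:8]`: a methyl group stands on the methylene carbon C3, C3 is joined to the methylene carbon C6, and C6 bears the amino nitrogen N8, with H8 as one of the two hydrogens on N8. The chain of the amine parts between its two methylene carbons. C3, with its methyl group, becomes attached to C1, and H8 passes from N8 to N5. C1-N5 drops to a single bond, and C6-N8 rises to a double bond. At the saddle point the reacting atoms form a ring of six atoms. Two new molecules result. One is methanimine, `[CH2:6]=[NH:8]`, built from C6 and N8. The other is the amine `CC[C:1](C)([NH2:5])[CH2:3]C`, in which C1 bears two ethyl groups, a methyl group and an amino group, with the former H8 now on N5.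

In this class two molecules meet at the saddle point; its barriers here are measured from the separated molecules, at B3LYP-D3(BJ)/def2-SVP, on that level's own geometries and harmonic frequencies, each gas ideal at 1 atm, 298.15 K. To the electronic barrier are added the changes in zero-point energy and thermal enthalpy and the entropy term, which is minus the temperature times the change in entropy. This step has an electronic barrier of 71.5 kcal/mol; in free energy it stands at 82.2 kcal/mol: a correction of +10.7 kcal/mol. At the saddle point the two partners travel and tumble as one body; the free motion that is lost shows in the entropy term, +12.8 kcal/mol by itself. In the 91 steps counted for this class the median correction is +10.5 kcal/mol, four in five from +8.4 kcal/mol to +11.7 kcal/mol; this step's correction lies inside that range. The rule to carry over: electronic barrier plus 10.5 kcal/mol gives the barrier in free energy, within 2.1 kcal/mol for at least four in five counted steps. Here: 71.5 kcal/mol plus 10.5 kcal/mol makes 82.0 kcal/mol, against 82.2 kcal/mol computed: 0.2 kcal/mol apart, inside the margin. This step's electronic barrier is better taken from ωB97M-V/def2-TZVP, which on the same geometries gives 82.6 kcal/mol.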